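What changes in `C[C:5]1=[C:11](c2ccncc2)[CH2:7][CH:3]=[CH:2][CH2:8]1>>C[c:5]1[c:11](-c2ccncc2)[cH:7][cH:3][cH:2][cH:8]1.[H][H]`, and how high is its barrier? The ring carbon C5 bears a methyl group and its neighbour C11 bears a pyridyl group, joined through the pyridine carbon opposite the nitrogen; C8 stands next to C5, and C7 next to C11. As drawn, from left to right, this step is a loss of dihydrogen from a cyclohexa-1,4-diene to an arene. In the reactant `C[C:5]1=[C:11](c2ccncc2)[CH2:7][CH:3]=[CH:2][CH2:8]1`, the six-membered carbon ring holds the drawn double bonds C11-C5 and C2-C3, and C7 and C8 are its two methylene carbons, each bearing two hydrogens. C7 lies between C11 and C3, C8 between C5 and C2, and two ring atoms separate C7 from C8 on either side. One hydrogen leaves each methylene carbon: H7-C7 breaks, C8-H8 breaks, and H7-H8 forms, which gives dihydrogen, `[H][H]`. C7-C11, C7-C3, C5-C8 and C8-C2 each gain double-bond character, and C11-C5 and C2-C3 lose double-bond character. New in `C[c:5]1[cH:8][cH:2][cH:3][cH:7][c:11]1-c1ccncc1` is the benzene ring, where C7 and C8 each bear a single hydrogen. Gas phase, electronic energies, barriers from the reactant at its lowest located minimum; the geometries come from B3LYP-D3(BJ)/def2-SVP. -0.5 kcal/mol: by so much this step's barrier moves from M06-2X/def2-TZVP, 49.6 kcal/mol, to ωB97M-V/def2-TZVP, 49.1 kcal/mol. Over 100 steps of the class, computed alike, that change has a median of -0.8 kcal/mol; its middle eight tenths run from -1.0 kcal/mol to -0.4 kcal/mol: this step lies inside that span. For a next step of this class computed alike, add the class's median to its barrier at M06-2X/def2-TZVP and allow 0.4 kcal/mol either way for the barrier at ωB97M-V/def2-TZVP: it held in eight of ten or more of these steps. This step's own two misses: 0.5 kcal/mol with nothing added, 0.3 kcal/mol with the median added (48.8 kcal/mol against 49.1 kcal/mol); the second is within the allowance. This step belongs to the 100 steps counted.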